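`CC(=O)N(C)[C:7](=[CH2:2])[N-:6][N+:8]#[C:9]c1ccccc1`

The bonds that have to be made and broken lie among the labelled atoms C2, C7, N6, N8 and C9 of the reaction `CC(=O)N(C)[C:7](=[CH2:2])[N-:6][N+:8]#[C:9]c1ccccc1>>CC(=O)N(C)[C:7]1=[N:6][N:8]=[C:9](c2ccccc2)[CH2:2]1`. The step drawn here, read from left to right, is a 1,5-electrocyclisation of an N-vinyl nitrile imine. The reactant is an open chain of five atoms in the order C2, C7, N6, N8, C9. C2 is a methylene end, bearing two hydrogens and joined by a double bond to C7. Besides C2 and N6, C7 carries the nitrogen of an amide group, and that nitrogen bears a methyl group and an acetyl group. N6 holds a formal negative charge and is joined to C7 and to N8 by single bonds. N8 holds a formal positive charge and is joined to C9 by a triple bond. C9 bears a phenyl group, the one ring of the reactant. The two ends of the chain, C2 and C9, are unbonded in the reactant. C9-C2 forms, and this new bond closes the chain on itself. C7-C2 drops to a single bond, and N6-C7 rises to a double bond. C9-N8, drawn as a triple bond in the reactant, is drawn as a double bond in the product. C2 keeps both its hydrogens, and the methyl and acetyl groups take part in none of these changes. What is new in the product is a five-membered ring, free of formal charges as drawn, with C2 as a ring methylene between C7 and C9; the amide nitrogen stays on C7 and the phenyl group on C9. Electronic energies in the gas phase, barriers from the reactant at its lowest located minimum; both levels on geometries from B3LYP-D3(BJ)/def2-SVP. -4.0 kcal/mol: by so much this step's barrier moves from M06-2X/def2-TZVP, 17.6 kcal/mol, to ωB97M-V/def2-TZVP, 13.6 kcal/mol. Of its class 100 steps are computed alike: for them that move has a median of -4.1 kcal/mol, and eight of ten lie between -5.1 kcal/mol and -3.7 kcal/mol: this step lies inside that span. In eight of ten or more of these steps the class's median, added to the barrier at M06-2X/def2-TZVP, gave the barrier at ωB97M-V/def2-TZVP to within 1.0 kcal/mol: on a next step of the class computed alike allow for that much. On this step itself 17.6 kcal/mol with the median added gives 13.5 kcal/mol, 0.1 kcal/mol from the 13.6 kcal/mol at ωB97M-V/def2-TZVP: within that allowance; without the median added the miss is 4.0 kcal/mol; this step is one of the 100 steps counted.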